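`[CH:2]#[N+:9][NH-:5].CO/[CH:8]=[CH:4]/[N+](=O)[O-]`

The ring in which the bonds change at the transition state holds five atoms, C2, N9 and N5 of one partner and C8 and C4 of the other, in the reaction `[CH:2]#[N+:9][NH-:5].CO/[CH:8]=[CH:4]/[N+](=O)[O-]>>CO[C@H:8]1[CH:2]=[N:9][NH:5][C@@H:4]1[N+](=O)[O-]`. The partner that supplies three of these atoms is the parent nitrile imine, `[CH:2]#[N+:9][NH-:5]`. Its C2 carries one hydrogen and is triply bonded to N9; N9 bears a formal positive charge and a single bond to N5; N5 carries one hydrogen and a formal negative charge. The ends of this chain are C2 and N5, and N9 stands in the middle, where it takes no new bond. The partner that supplies the other two atoms is the alkene `CO/[CH:8]=[CH:4]/[N+](=O)[O-]`, drawn with its two substituents trans across the double bond: the methoxy group stands on C8 and the nitro group on C4. Each of these two carbons carries one hydrogen.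

The product is `CO[C@H:8]1[CH:2]=[N:9][NH:5][C@@H:4]1[N+](=O)[O-]`. In it, C2 is bonded to C8, the carbon with the methoxy group, and N5 is bonded to C4, the carbon with the nitro group. The drawn molecule contains a five-membered ring of C8, C2, N9, N5 and C4, with a double bond between C2 and N9. N9 and N5 are drawn there with no formal charge, and every hydrogen stays on the atom that carried it in the partners. C8 and C4 are drawn as stereocentres, each with its hydrogen, two ring bonds and its substituent. No bond within the methoxy or nitro group stands among the bonds that change.

How high is the barrier of this step? Energies are electronic, at B3LYP-D3(BJ)/def2-SVP; the barrier is counted from the complex of the two partners; each number in a solvent rests on single points at the gas-phase geometries and is set against the gas phase; 0.5 kcal/mol or less counts as about the same. For this step the calculation finds a barrier of 15.0 kcal/mol in the gas phase. In the conductor-like model acetonitrile lowers the barrier by 2.1 kcal/mol and toluene lowers it by 1.2 kcal/mol. In SMD acetonitrile lowers the barrier by 2.7 kcal/mol and toluene lowers it by 1.7 kcal/mol. The two continuum models part most for acetonitrile: SMD gives a barrier 0.6 kcal/mol lower than the conductor-like model. Charges are IAO charges. The labelled atoms are C2, N9 and N5 of the chain and C8 and C4 of the alkene: C2-C8 and N5-C4 form, C2-N9 drops to a double bond, and C8-C4 drops to a single bond. The labelled atoms bear 0.39 e less charge, whatever its sign, at the transition state than at the reactant end of the path. In every 100 steps computed alike whose labelled atoms bear over 0.10 e less charge, signs aside, at the transition state, acetonitrile in the conductor-like model lowers the barrier in 31, raises it in 33 and leaves it about the same in 36: this step belongs to the 31 with the lower barrier; in SMD acetonitrile lowers this step's barrier.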